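Question: for the step below, what is each molecule, which bonds are new on the product side, which are gone, and how does the step stand within its class?

Answer: in `COC(=O)[N-:1][N+:5](C)=[CH2:3].c1ccc([C:2]#[CH:4])nc1>>COC(=O)[N:1]1[N:5](C)[CH2:3][C:2](c2ccccn2)=[CH:4]1`, a methoxycarbonyl group sits on N1, a methyl group sits on N5, and a pyridine ring sits on C2, bonded there through the ring carbon next to the ring nitrogen.

As drawn, from left to right, this step is a 1,3-dipolar cycloaddition of an azomethine imine to an alkyne.

The left-hand molecule, `[CH2:3]=[N+:5](C)[N-:1]C(=O)OC`, has N1, N5 and C3 as a chain of three atoms. N1 bears the formal negative charge and is singly bonded to N5. N5 bears the formal positive charge and is doubly bonded to C3, a methylene end with two hydrogens. The other molecule, `[CH:4]#[C:2]c1ccccn1`, is an alkyne: C2 and C4 are joined by a triple bond, and C4 is its terminal carbon, with one hydrogen.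

On the product side stands one molecule, `COC(=O)[N:1]1[CH:4]=[C:2](c2ccccn2)[CH2:3][N:5]1C`, a five-membered ring of N1, N5, C3, C2 and C4. Two new bonds close this ring. C3-C2 forms between the methylene end and the alkyne carbon that bears the pyridine ring. N1-C4 forms between the negatively charged nitrogen and the terminal carbon. C3-N5 drops to a single bond. The triple bond C2-C4 becomes a double bond, the one double bond of the new ring. Both formal charges are gone from the drawing, and N1 and N5 stand as neutral ring nitrogens with three bonds each.

Each reaction energy is taken between the separate, relaxed molecules of the two sides; the energies are electronic, in the gas phase; the geometries come from B3LYP-D3(BJ)/def2-SVP and stay the same at both levels.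

This step's reaction energy is -69.9 kcal/mol at B3LYP-D3(BJ)/def2-SVP and -66.9 kcal/mol at ωB97M-V/def2-TZVP: the reaction energy shifts by +3.0 kcal/mol.

Among the 137 steps counted for this class, the median shift is +1.7 kcal/mol, with eight of ten between +0.7 kcal/mol and +2.8 kcal/mol; this step is among those counted and lies over that span.

On a further step of the class, the class's rule gives that step's reaction energy at ωB97M-V/def2-TZVP as the one at B3LYP-D3(BJ)/def2-SVP plus 1.7 kcal/mol, usually to within 1.1 kcal/mol, as far as that span reaches from the median; the margin is on the shift between the two levels alone, not on how accurate either level is.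

Applied to this step, the rule turns -69.9 kcal/mol into -68.2 kcal/mol (plus 1.7 kcal/mol); the calculation at ωB97M-V/def2-TZVP has -66.9 kcal/mol; the two values lie 1.3 kcal/mol apart, outside the margin.

How often such an estimate holds was counted on some computed cases of the class; for further cases it may hold less often.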